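What sits on the reacting atoms can be read from the reaction as drawn, `CC(=O)[N-:6][N+:7](C)=[CH2:8].N#C[CH:5]=[CH2:9]>>CC(=O)[N:6]1[N:7](C)[CH2:8][CH2:9][C@H:5]1C#N`.

The step drawn here, read from left to right, is a 1,3-dipolar cycloaddition of an azomethine imine to an alkene.

What does the azomethine imine carry? Its reacting part is a chain of three atoms: N6, N7 and C8. N6 bears an acetyl group and holds the formal negative charge. N7, the central atom of the chain, bears a methyl group and holds the formal positive charge. C8 is a methylene end with two hydrogens, joined to N7 by a double bond.

What does the alkene carry? Its two reacting atoms, C5 and C9, are joined by a double bond. C5 bears the cyano group and one hydrogen. C9 is a methylene end with two hydrogens and no other group.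

Which end meets which? The labels pair C8 with C9 and N6 with C5. The two methylene ends bond to each other, and the nitrogen with the acetyl group bonds to the carbon with the cyano group. So two bonds form: C8-C9 and N6-C5.

What becomes of the two double bonds? C8-N7 drops to a single bond, and C9-C5 drops to a single bond. Both atom pairs stay bonded, so nothing breaks apart in this step.

What is new in the product? It has a five-membered ring, neutral as drawn, whose two nitrogens are bonded to each other. C5 now bears N6 beside its cyano group and its hydrogen, and it is drawn as a stereocentre of one configuration. C8 and C9 are now two linked methylene groups.

The geometries come from B3LYP-D3(BJ)/def2-SVP; the barriers, electronic energies in the gas phase, count from the complex of the two partners. The two molecules first bind to a complex that lies 3.6 kcal/mol below them at B3LYP-D3(BJ)/def2-SVP; from the separated molecules the saddle point stands at 1.6 kcal/mol: the barriers here count from the complex, where the climb starts. One caution: in a basis of this size each partner borrows the other's basis functions once the two are close, which lowers the complex and the transition state by a few kcal/mol against the separated molecules (basis-set superposition).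

From B3LYP-D3(BJ)/def2-SVP to ωB97M-V/def2-TZVP this step's barrier goes from 5.2 kcal/mol to 9.4 kcal/mol: by +4.2 kcal/mol. The 133 steps of its class computed alike show +3.7 kcal/mol in the median for that change, eight of ten between +2.5 kcal/mol and +4.4 kcal/mol: this step lies inside that span. A next step of this class computed alike: its barrier at B3LYP-D3(BJ)/def2-SVP plus the class's median, give or take 1.2 kcal/mol, is what to expect at ωB97M-V/def2-TZVP: it held in eight of ten or more of these steps. This step's own sum, 8.9 kcal/mol, misses its barrier at ωB97M-V/def2-TZVP by 0.5 kcal/mol: within the allowance; taken as it is, the barrier at B3LYP-D3(BJ)/def2-SVP misses that at ωB97M-V/def2-TZVP by 4.2 kcal/mol; this step is one of the 133 steps counted.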